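Student: What should I allow for on the barrier of a ring closure like this one?

Tutor: Start with the groups on the drawn step, `C/[CH:8]=[C:3](N)/[C:2](N)=[N:6]/N>>C[CH:8]1[N:6](N)[C:2](N)=[C:3]1N`. Steps of two public data sets, computed anew, with the same pattern of forming, breaking and order-changing bonds between the same elements make up its class. Now take the reactant atom by atom. It is an open chain of four atoms in a row, C8, C3, C2 and N6, and every one of them carries a substituent. C8, at one end, bears a methyl group and one hydrogen. C3, its neighbour, bears an amino group. C2 bears a second amino group. N6, at the other end, bears a third amino group, attached through a nitrogen-nitrogen single bond. The chain holds two double bonds, C3-C8 and C2-N6, and the single bond C2-C3 joins them. Both molecules are neutral as drawn, with no formal charge on any atom, and both drawings contain the same atoms, so this is an isomerisation.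

Now read across the arrow. The two chain ends join: C8-N6 forms. That is the one new bond, and no bond breaks. The other three changes are changes of order. C3-C8 drops to a single bond, C2-N6 drops to a single bond, and C2-C3 rises to a double bond. No hydrogen changes its place, and each substituent stays on its atom.

What comes out is `C[CH:8]1[C:3](N)=[C:2](N)[N:6]1N`, a ring of four atoms. C8 now bears its methyl group and hydrogen between two ring single bonds, N6 keeps its amino group on a ring nitrogen with three single bonds, and the amino groups on C2 and C3 now sit on the ring's double bond.

On geometries from B3LYP-D3(BJ)/def2-SVP throughout: electronic energies in the gas phase, with barriers from the minimum at the reactant end of the path. This step's barrier reads 48.6 kcal/mol at M06-2X/def2-TZVP and 47.2 kcal/mol at ωB97M-V/def2-TZVP, a move by -1.4 kcal/mol. The class's own record, 261 steps computed alike: a median move of -1.6 kcal/mol, eight of ten from -2.2 kcal/mol to -1.2 kcal/mol: this step lies inside that span. What to allow for on a next step of this class computed alike: 0.6 kcal/mol around the barrier at M06-2X/def2-TZVP with the class's median added, as in eight of ten or more of these steps. For this step the sum is 47.0 kcal/mol and the barrier at ωB97M-V/def2-TZVP 47.2 kcal/mol: 0.2 kcal/mol apart, within the allowance; taken as it is, the barrier at M06-2X/def2-TZVP misses that at ωB97M-V/def2-TZVP by 1.4 kcal/mol; this step is one of the 261 steps counted.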